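`O=[C:4]=[CH2:3].c1coc([C:7]#[CH:8])c1>>O=[C:4]1[CH2:3][CH:8]=[C:7]1c1ccco1`

`O=[C:4]=[CH2:3].N#C[C:7]#[CH:8]>>N#C[C:7]1=[CH:8][CH2:3][C:4]1=O`

The two reactions drawn here belong to one class: read from left to right, each is a [2+2] cycloaddition of a ketene with an alkyne to a cyclobutenone.

One group is swapped between the two drawings: the 2-furyl member carries a furan ring on C7 of the alkyne, and the cyano member carries a cyano group on that same atom. Everything else is shared. The partner in both is ketene itself, a small molecule with a methylene end, C3, double-bonded to the carbonyl carbon C4, which also holds the oxygen. The alkyne has two reacting carbons: C7 bears the swapped group and C8 bears a single hydrogen. In both reactions two new bonds form, C3-C8 and C4-C7. No bond breaks. C3-C4 drops to a single bond, and C7-C8 drops to a double bond. The swapped group sits directly on C7, an atom of the new bond C4-C7. The furan ring is attached through its carbon next to the ring oxygen, and the cyano group through its carbon. Each product is a four-membered ring with a ketone in it. In that ring, C4 holds the oxygen, C3 is a methylene, and C7 still carries the furan ring or the cyano group.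

Two barriers that lie 1.0 kcal/mol or less apart count as too close to call; both kinds of energy are computed on one set of geometries, optimised at B3LYP-D3(BJ)/def2-SVP, with the harmonic frequencies from there; every barrier below is computed at B3LYP-D3(BJ)/def2-SVP in the gas phase; for either member a barrier is the height above the separated molecules; zero-point-corrected means that the zero-point energy of the harmonic vibrations is added to the electronic energy.

The 2-furyl member comes to a barrier of 25.2 kcal/mol in electronic energy, the cyano member to one of 30.6 kcal/mol; the 2-furyl member's is the lower by 5.4 kcal/mol.

In the zero-point-corrected energy the barrier is 26.7 kcal/mol for the 2-furyl member and 32.0 kcal/mol for the cyano member: the two lie 5.3 kcal/mol apart, and the 2-furyl member has the lower barrier.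

Between electronic energy and the zero-point-corrected energy the two barriers move by +1.5 kcal/mol (the 2-furyl member) and +1.4 kcal/mol (the cyano member): the gap (the cyano member's barrier less the 2-furyl member's) goes from +5.4 kcal/mol to +5.3 kcal/mol and so moves by 0.1 kcal/mol.

Among 60 counted pairs that 53 reactions of the class form, a barrier's move has a median size of 0.4 kcal/mol, a gap's move one of 0.2 kcal/mol, and eight of ten gaps move by no more than 0.4 kcal/mol; of the 50 pairs whose gap is called in electronic energy, the order in the zero-point-corrected energy is the same in 47, the reverse in none and too close to call in 3; the count takes in this pair too.

For a further pair of this class, take the gap in electronic energy as the estimate of the gap in the zero-point-corrected energy, usually to within 0.4 kcal/mol; the barriers themselves move at least twice as far: 0.4 kcal/mol in the median against 0.2 kcal/mol; these numbers are on the change of the kind of energy alone, not on how true the harmonic treatment is.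

This pair's gap moves by 0.1 kcal/mol, within the allowance of 0.4 kcal/mol; the pair's order holds: the 2-furyl member has the lower barrier in electronic energy and in the zero-point-corrected energy.

How often such an estimate holds was counted on some computed cases of the class; for further cases it may hold less often.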